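`[CoH:6]<-1(<-[CH2:3]=[CH:2]1CCc1[nH]c2ccccc2c(=O)c1)(<-[C-:1]#[O+])(<-[C-]#[O+])<-[P:4](C)(C)c1ccccc1`

The quinolone at the end of the side chain is the same on both sides of the step, with its ring nitrogen still carrying its hydrogen and its ketone intact, and the two methylene groups that tie it to C2 stay as drawn. Co6 also keeps every ligand that takes no part in the change, among them the carbonyl through C1 and the phosphine through P4. The step runs from an alkene hydride complex of cobalt to an alkyl complex of cobalt: `[CoH:6]<-1(<-[CH2:3]=[CH:2]1CCc1[nH]c2ccccc2c(=O)c1)(<-[C-:1]#[O+])(<-[C-]#[O+])<-[P:4](C)(C)c1ccccc1>>[Co:6](<-[P:4](c1ccccc1)(C)C)([CH2:3][CH2:2]CCc1[nH]c2c(cccc2)c(c1)=O)(<-[C-]#[O+])<-[C-:1]#[O+]`. Which alkene carbon takes the hydrogen, and which one stays on the metal? The step is an insertion of an alkene into a cobalt-hydrogen bond that gives the linear alkyl. On the left, H6 is bonded to Co6 as a hydride, and the alkene C2-C3 sits side-on on the same metal. In the starting complex Co6 holds dimethylphenylphosphine and two carbon monoxide ligands. On the right, C3 is the alkyl carbon bonded to Co6, while C2 carries the former H6 and the side chain. H6 is the atom that travels, from the metal to the inner alkene carbon, and C3, the terminal methylene, stays on the metal. C2-H6 forms while Co6-H6 and Co6-C2 turn into an agostic contact. The source of the coordinates and energies is a neural network potential named OrbMol v2; OrbMol v2 was fitted to ωB97M-V/def2-TZVPD, and a small network taught at that level on similar steps corrected energies and geometries alike.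

The drawing leaves several matters open. How does the alkene lie against the cobalt-hydrogen bond as the hydrogen sets out? At the start the alkene lies across the line from Co6 to H6, and at the transition state it is still partly turned. Where does the phosphine stand during the transfer? On Co6, P4 starts beside H6, and at the end it still stands beside H6. Does the metal let go of the new carbon-hydrogen bond once it has formed? Though it is not drawn, at the end H6 and C2 are still held by Co6, an agostic contact.

How far has the hydrogen travelled at the top of the barrier? C2-H6 is 1.62 Å at the top of the barrier and 1.19 Å in the final form. Co6-H6 is 1.47 Å in the starting form, 1.49 Å at the top of the barrier and 1.67 Å in the final form. The inner carbon comes next. Co6-C2 is 2.08 Å in the starting form, 2.12 Å at the top of the barrier and 2.19 Å in the final form. Does the alkene still look like an alkene at the saddle point? At the top of the barrier C2-C3 measures 1.41 Å; it is 1.39 Å in the starting form and 1.49 Å in the final form. The outer carbon completes the new alkyl. Co6-C3 runs from 2.05 Å at the top of the barrier to 1.96 Å in the final form. The remaining ligands finish the picture of the metal. Co6-C1 is 1.81 Å in the starting form, 1.77 Å at the top of the barrier and 1.76 Å in the final form. Co6-P4 is 2.17 Å in the starting form, 2.21 Å at the top of the barrier and 2.21 Å in the final form.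

Now the energies. Gas-phase electronic energy is meant, counted from the starting minimum. The forward step climbs an 11.2 kcal/mol barrier. One starting conformer lies behind the barrier. The end lies 4.7 kcal/mol above the start. The alkyl complex faces a return barrier of 6.5 kcal/mol. Zero-point energy is not part of the electronic energies, while a hydrogen moves in this step. The complex was computed as a singlet at all three points. Just this one step of the cycle was computed. Forms with the ligands rearranged were not computed. No other reactive group of the molecule was examined. The drawing fixed which carbon ends on cobalt, and the calculation did not choose it.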